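The forecaster had the two drawn structures, the list of bonds that change, the level of theory and the medium. It had no geometry and no energy from the calculation. The reactant is `[CH2:1]=[CH:5][O:3][C@@H:6]([CH:7]=[CH2:2])C1CC1`, an allyl vinyl ether with a cyclopropyl group on C6, and the product is the aldehyde `O=CCC/C=C\C1CC1`. With the labels in place the step reads `C1CC1[C@@H:6]([O:3][CH:5]=[CH2:1])[CH:7]=[CH2:2]>>C1CC1/[CH:6]=[CH:7]\[CH2:2][CH2:1][CH:5]=[O:3]`.

Anyone can follow the bookkeeping on the drawings. C1-C2 forms between the two methylene ends. O3-C6 breaks. C5-O3 rises to a double bond, which gives the aldehyde, and C6-C7 rises to a double bond next to the cyclopropyl ring. C1-C5 drops to a single bond, and C7-C2 drops to a single bond as well. The atoms C1, C5, O3, C6, C7 and C2 make up the ring of six reacting atoms, and its shape at the transition state is a chair.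

From these drawings the forecaster pictured one pericyclic shift with no intermediate on the way. The forecaster reasoned that the cyclopropyl group on C6 would support whatever positive or radical character builds up there as the bond to oxygen loosens. It therefore expected the opening of the carbon-oxygen bond to run somewhat in front of the closing of the carbon-carbon bond, and it expected both distances to be stretched at the transition state. For the barrier it would start from the value it assumed for an unsubstituted ether of this type. It thought that the cyclopropyl group should take something off that value. It also thought that the cis double bond of the product should put the cyclopropyl group in a pseudoaxial place in the chair, and that this would add something back. The forecaster judged the two bond changes to be roughly balanced, so it expected a transition state about midway between the two sides.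

Now to the geometry of the saddle point, beginning with the new carbon-carbon bond. The optimised structure has C1-C2 at 2.43 Å at the transition state, a bond that ends as C1-C2 at 1.55 Å at the product end of the path. The blind forecast of 2.25 Å for C1-C2 at the transition state was 0.18 Å too short. The carbon-oxygen bond starts with O3-C6 at 1.44 Å at the reactant end of the path, and the saddle point shows O3-C6 at 1.97 Å at the transition state. On this second distance, the forecast of 2.05 Å for O3-C6 was 0.08 Å too long, which counts as a hit.

Lengths tell only part of how far a bond has come, and bond orders tell the rest. Here by bond order is meant the Wiberg bond order in the IAO basis, by charge the IAO charge, at B3LYP-D3(BJ)/def2-SVP. The calculation finds a bond order of 0.28 for C1-C2 at the transition state and a bond order of 0.39 for O3-C6. Set against the whole change of each bond, C1-C2 stands at 28% of its change in bond order, and O3-C6 stands at 58% of its change in bond order. As for the sequence, along the path C1-C2 lags behind O3-C6, and the path has a single stage. The four bonds that only change their order can be read in the same way: the saddle point carries a bond order of 1.39 for C5-O3 at the transition state and a bond order of 1.32 for C6-C7, along with a bond order of 1.54 for C1-C5 and a bond order of 1.59 for C7-C2. On average the two forming and breaking bonds stand at 43% of their change in bond order. Regarding where the saddle point lies between the two sides, the blind forecast that the transition state would be central holds: this is a central transition state.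

What remains is the energy. For everything that comes next, energies are given in electronic energy at ωB97M-V/def2-TZVP//B3LYP-D3(BJ)/def2-SVP in the gas phase, unless something else is named, and a barrier is counted from the reactant at its lowest located minimum. The step from ether to aldehyde has a reaction energy in electronic energy between the separate, relaxed molecules of the two sides at ωB97M-V/def2-TZVP//B3LYP-D3(BJ)/def2-SVP in the gas phase that comes to -16.8 kcal/mol. The climb to the chair comes out as a barrier in electronic energy above the reactant at its lowest located minimum at ωB97M-V/def2-TZVP//B3LYP-D3(BJ)/def2-SVP in the gas phase that comes to 32.1 kcal/mol. The blind forecast of 27.0 kcal/mol for the barrier in electronic energy above the reactant at its lowest located minimum at ωB97M-V/def2-TZVP//B3LYP-D3(BJ)/def2-SVP in the gas phase was 5.1 kcal/mol too low.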